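Given `C[CH:7]=[CH2:8].C=[C:9]=[C:5](N)[CH2:3]N>>C=[C:9](/[C:5](N)=[CH:3]\N)[CH:7](C)[CH3:8]`, which bonds have to be made and broken, and what does the barrier come to?

C7-C9 and C8-H3 have to be made, and C3-H3 has to be broken. What changes in this step is this: a carbon-carbon bond forms, a carbon-hydrogen bond forms, a carbon-hydrogen bond breaks, a carbon-carbon single bond becomes a double bond and two carbon-carbon double bonds become single bonds; the class of this step holds steps that start from two molecules, taken from a public data set and computed anew, that share one pattern of such changes with it. For the class it counts which bonds change and which of them share an atom, nothing else in the molecules; no member has more than 10 non-hydrogen atoms.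

Take the two molecules in turn. The left one is propene: C7 is the inner alkene carbon and bears the methyl group and one hydrogen, and C8 is the terminal methylene end. The right one is an allene with two amino groups. Its central carbon C9 is doubly bonded both to an unlabelled methylene carbon and to C5. C5 bears an amino group and is singly bonded to C3, a saturated carbon with an amino group of its own and two hydrogens, one of them H3. H3 passes from C3 to C8, and C7-C9 forms as the new carbon-carbon bond. C7-C8 drops to a single bond, C5-C9 drops to a single bond, and C5-C3 rises to a double bond. At the saddle point C3, H3, C8, C7, C9 and C5 form a ring of six atoms. In the product C9 bears an isopropyl group, built from C7, C8 and the methyl group, and the amino group on C3 stands cis to C9 across the new double bond as drawn.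

On geometries from B3LYP-D3(BJ)/def2-SVP throughout: electronic energies in the gas phase, with barriers from the separated molecules. The barrier of this step: 33.9 kcal/mol at M06-2X/def2-TZVP; 34.4 kcal/mol at ωB97M-V/def2-TZVP; the move, +0.5 kcal/mol. Among the 41 steps of its class computed alike the median move is +1.1 kcal/mol; between +0.5 kcal/mol and +1.5 kcal/mol lie eight of ten: this step lies at the lower edge of that span. Take the barrier at M06-2X/def2-TZVP of a next step computed alike and add the median of its class; the barrier at ωB97M-V/def2-TZVP should lie within 0.6 kcal/mol of that: in the class itself that held for eight of ten or more of the steps. Left as it stands, this step's 33.9 kcal/mol at M06-2X/def2-TZVP lies 0.5 kcal/mol from its barrier at ωB97M-V/def2-TZVP; adding the median gives 35.0 kcal/mol and leaves 0.6 kcal/mol: within the allowance; for this one step adding the median widens the miss. This step is one of the 41 steps counted.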